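Study notes on one step: `N#Cc1ccc([C:1]2=[C:3](C(F)(F)F)[CH2:9][N:8]=[N:5][CH2:2]2)cc1>>N#Cc1ccc([C:1]([C:3](C(F)(F)F)=[CH2:9])=[CH2:2])cc1.[N:8]#[N:5]`.

First thought on seeing these structures: the forecaster pictured the ring unravelling in one motion, and it expected no intermediate on the way.

Reading the drawing before going on. The reactant has a six-membered ring. Going round it, the ring atoms are C1, C3, C9, N8, N5 and C2. C1 carries the cyanophenyl group and C3 carries the trifluoromethyl group. C1 and C3 share the ring double bond, and N5 and N8 share the other double bond. Two bonds break, C9-N8 and C2-N5. The nitrogen pair leaves as dinitrogen, with its triple bond. C1-C3 drops to a single bond, while C3-C9 and C1-C2 each rise to a double bond.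

The step drawn here, read from left to right, is a retro-Diels-Alder loss of dinitrogen from a 3,6-dihydropyridazine to a diene.

Back to the forecaster's line of thought. The forecaster judged the driving force to be enormous, given the stability of dinitrogen. It reasoned that the diene left behind should also gain from conjugation with the cyanophenyl group on C1. The trifluoromethyl group on C3 was thought to help to a lesser degree. The forecaster reasoned that a strongly downhill step with a cyclic transition state should lie toward the reactant side. The two carbon-nitrogen bonds would then be stretched only moderately before the system fell away to products.

The forecaster expected the two bonds to differ slightly in length. C2-N5 should be the longer one, because the new methylene end at C2 would gain more from the aryl conjugation through C1. The C9 side would get less help from the inductively withdrawing trifluoromethyl group, so C9-N8 should stretch a little less.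

On the barrier, the forecaster argued that cyclic azo rings of this kind should lose dinitrogen on modest heating. It assumed that the conjugating substituents should lower the barrier relative to a bare ring. The forecaster concluded that the transition state would be early, since the asymmetry and the exothermicity both argued for breaking bonds that were far from severed.

Now the calculation, beginning with the geometry. The transition state has a single imaginary frequency of 535i cm-1. The path has a single stage.

Taking the C9 side of the ring, the calculation has a C9-N8 distance of 1.51 Å at the reactant end of the path and a C9-N8 distance of 1.84 Å at the transition state. The forecast of 2.10 Å for C9-N8 is 0.26 Å longer than the calculated value.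

The C2 side of the ring comes with a C2-N5 distance of 1.50 Å at the reactant end of the path and a C2-N5 distance of 1.83 Å at the transition state. The forecast of 2.18 Å for C2-N5 is 0.35 Å longer than the calculated value.

Set side by side, C9-N8 at the transition state, 1.84 Å, and C2-N5, 1.83 Å, are about the same. The motion across the saddle is shared out as well: C9-N8 makes up 49% of the stretching of the two breaking bonds in the imaginary mode, and C2-N5 makes up 51% of the stretching of the two breaking bonds in the imaginary mode. Along the path C9-N8 and C2-N5 change together.

Now the energies. Barriers are counted from the minimum at the reactant end of the path; unless something else is named they are given in electronic energy, in the gas phase, at ωB97M-V/def2-TZVP//B3LYP-D3(BJ)/def2-SVP. The overall step comes out with a reaction energy of -37.5 kcal/mol in electronic energy between the minima at the two ends of the path at ωB97M-V/def2-TZVP//B3LYP-D3(BJ)/def2-SVP in the gas phase.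

Then the climb itself, across the methods tried: on the geometries optimised at B3LYP-D3(BJ)/def2-SVP, the saddle point's and those of the minima on both sides, the barrier in electronic energy above the minimum at the reactant end of the path in the gas phase comes to 10.3 kcal/mol at B3LYP-D3(BJ)/def2-SVP, 9.6 kcal/mol at B3LYP-D3(BJ)/6-31G(d), 8.5 kcal/mol at B3LYP-D3(BJ)/def2-TZVP, 11.4 kcal/mol at M06-2X/6-311+G(d,p) and 12.6 kcal/mol at ωB97M-V/def2-TZVP. The blind forecast of 29.0 kcal/mol for the barrier in electronic energy above the minimum at the reactant end of the path at ωB97M-V/def2-TZVP//B3LYP-D3(BJ)/def2-SVP in the gas phase lies 16.4 kcal/mol over the calculated value.

What remains is how far the bonds have come. For the terms used here, the bond orders are of Wiberg's kind, in the IAO basis and the charges are IAO charges, at B3LYP-D3(BJ)/def2-SVP. The two breaking bonds stand at C9-N8 with a bond order of 0.57 at the transition state and C2-N5 with a bond order of 0.58. Around the rest of the ring the calculation has C9-C3 with a bond order of 1.29, C1-C2 with a bond order of 1.27 and C3-C1 with a bond order of 1.45, and the nitrogen pair has N5-N8 with a bond order of 2.38.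

The charges on the two nitrogens come next: N5 carries -0.09 e on N5 at the reactant end of the path and then -0.05 e on N5 at the transition state, and N8 carries -0.08 e on N8 at the reactant end of the path and then -0.05 e on N8 at the transition state.

The ring comes apart with a synchronicity of 0.99 at the transition state. At the transition state, C9-N8 and C2-N5 are about equally far along. On average the two breaking bonds stand at 40% of their change in bond order at the transition state.

Finally, the place of the saddle along the path: the blind forecast that the transition state would be early holds: the transition state is early.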